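A carbon bearing chlorine and an oxygen flank one end of the moving bond, and a hydrogen and a benzene ring flank the other, in this molecule: `C[CH2:5][C@H:2](Cl)[C:8]([NH:1][c:6]1ccc(C2=NNC(=O)CC2)c[cH:3]1)=[O:7]`. Read the neighbours one at a time. C8 carries O7 as its carbonyl oxygen and also C2, and C2 holds the chlorine, one hydrogen and an ethyl group that begins at C5. N1 carries H1 and C6, the ring carbon of the benzene. Opposite C6 on that ring hangs a second ring, built from a pair of bonded nitrogens, a carbonyl group, a pair of methylene groups and the carbon that joins it to the benzene, and it lies far from the action. No bond forms or breaks: this is a turn around the bond from carbon to nitrogen of an N-aryl amide. Picture the nitrogen half swinging around C8-N1 while the carbonyl half stays in front of you, with H1 and the benzene ring sweeping past O7. The neural network potential OrbMol v2 provided both geometries and energies. The drawing gives you the connections and leaves the shape open, and you can put that as a string of questions.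

Which neighbour keeps O7 company? The side of O7 is held by C6 at the start and by H1 at the end. How far does the turn go, measured from each group on the nitrogen? At the saddle point the torsion angle O7-C8-N1-H1 comes to 68°; it is about 180° at the start and about 10° at the end. The dihedral angle O7-C8-N1-C6 is about 0° at the start, -67° in the transition structure and about 180° at the end. Where do those groups stand midway? At the saddle point both groups on N1 lean toward O7, one on each face of the carbonyl plane. Does the nitrogen keep its shape along the way? The sum of the three bond angles at N1 goes from 360° at the start to about 345° at the transition state and to 359° at the end. What happens to the moving bond itself? C8-N1 runs from 1.35 Å through 1.44 Å at the saddle to 1.37 Å.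

Do the neighbouring bonds stand still? C2-C8 turns as well on the way. The dihedral angle C5-C2-C8-O7 is about -65° at the start, 10° in the transition state and about 20° at the end. And on the other side of the nitrogen? N1-C6 turns as well on the way. At the transition state the twist about N1-C6 (zero when flat) comes to about 25°; it is about 5° at the start and about 75° at the end. OrbMol v2 was trained to match ωB97M-V in def2-TZVPD.

What does the whole journey cost you? Barriers count from the starting form, as gas-phase electronic energy. You pay an 18.5 kcal/mol barrier to reach the saddle point. The path started from one initial conformer. The second minimum sits 5.5 kcal/mol above the first, and the molecule sitting there then faces a barrier of 13.0 kcal/mol for the way back. Just one of the two ways over the top was computed.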